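Which bonds change in the step `C/[C:3](C1OCCO1)=[S+:4]\[O-:2].C[CH:5]=[CH2:6]>>C[C@:3]1(C2OCCO2)[S:4][O:2][CH2:6][C@H:5]1C`, and what barrier does it have in two kinds of calculation on one set of geometries?

The step drawn here, read from left to right, is a 1,3-dipolar cycloaddition of a sulfine (a thiocarbonyl oxide) to an alkene.

The bonds to be made are C3-C5, between the sulfine carbon and the methyl-bearing alkene carbon, and O2-C6, between the sulfine oxygen and the methylene end of the alkene. No bond is lost outright: C3-S4 drops to a single bond, C5-C6 drops to a single bond, and S4-O2 stands single in both drawn structures.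

The sulfine is `C/[C:3](C1OCCO1)=[S+:4]\[O-:2]`. Its C3 is double-bonded to S4 and carries a methyl group and a ring of two oxygens and three carbons, joined to C3 through the carbon between the two oxygens. S4 bears the formal positive charge. O2, bonded to S4 alone, bears the formal negative charge. As drawn, O2 lies on the same side of C3-S4 as the methyl group on C3. The alkene is `C[CH:5]=[CH2:6]`: C5 carries a methyl group and one hydrogen, and C6 carries two hydrogens.

At the saddle point C3, S4, O2, C6 and C5 form a ring of five atoms, and the transition state is endo.

New in the product `C[C@:3]1(C2OCCO2)[S:4][O:2][CH2:6][C@H:5]1C` is the ring closed by C3-C5 and O2-C6, which runs through C3, S4, O2, C6 and C5. C3 now bears its methyl group, the oxygen-containing ring, S4 and C5. C5 bears its methyl group, one hydrogen, C3 and C6. S4 and O2 carry no formal charge, and each has two neighbours in the new ring.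

Barriers from the separated molecules, in electronic energy, in the gas phase, on geometries optimised at B3LYP-D3(BJ)/def2-SVP.

This step's barrier reads 13.4 kcal/mol at B3LYP-D3(BJ)/def2-SVP and 22.3 kcal/mol at B3LYP-D3(BJ)/def2-TZVP, a move by +8.9 kcal/mol.

Of its class 423 steps are computed alike: for them that move has a median of +9.3 kcal/mol, and eight of ten lie between +7.8 kcal/mol and +11.0 kcal/mol: this step lies inside that span.

The barrier at B3LYP-D3(BJ)/def2-SVP with the class's median added came within 1.7 kcal/mol of the barrier at B3LYP-D3(BJ)/def2-TZVP in eight of ten or more of these steps: allow for as much on a next step of the class.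

On this step itself 13.4 kcal/mol with the median added gives 22.7 kcal/mol, 0.4 kcal/mol from the 22.3 kcal/mol at B3LYP-D3(BJ)/def2-TZVP: within that allowance.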